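`CC(C)[C:8](C(C)C)=[C:1]=O.[CH:9]#[CH:6]`

Which bonds have to be made and which lost when C8, C1, C9 and C6 react in `CC(C)[C:8](C(C)C)=[C:1]=O.[CH:9]#[CH:6]>>CC(C)[C:8]1(C(C)C)[C:1](=O)[CH:9]=[CH:6]1`?

As drawn, from left to right, this step is a [2+2] cycloaddition of a ketene with an alkyne to a cyclobutenone.

Two bonds form: C8-C6 and C1-C9. Each of them joins a carbon of the ketene to a carbon of the alkyne. C8-C1 drops to a single bond. C9-C6, a triple bond on the left of the arrow, stands as a double bond on the right.

What sits at these four carbons on the left? The ketene has C1 at its centre, with a double bond to C8 and a double bond to oxygen. C8 carries two isopropyl groups and C1 carries none. The alkyne is acetylene, the smallest of its kind, and C9 and C6 each carry one hydrogen.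

What stands on the right? The product is a single molecule with a four-membered ring. C8 is a quaternary carbon in that ring, bonded to C1, to C6 and to the two isopropyl groups. C1 is the ketone carbon of the ring, and C9 and C6 are its two alkene carbons. The isopropyl-bearing carbon is joined to C6, and the oxygen-bearing carbon is joined to C9.

Energies, geometries and harmonic frequencies alike come from B3LYP-D3(BJ)/def2-SVP, gas phase; the class is one in which two molecules become one; for both reaction energies the reactant side's energy is taken off the product side's: a difference between the separate, relaxed molecules of the two sides. The correction of this step is +4.7 kcal/mol: its reaction energy is -44.7 kcal/mol in electronic energy and -40.0 kcal/mol with zero-point energy. Zero-point energy is what vibrations hold even at absolute zero; one molecule made from two has more vibrations than the two had together. Class aside, over 22,029 computed steps in which two molecules become one, none larger than 28 non-hydrogen atoms, the median of the corrections is +4.5 kcal/mol and four in five fall between +3.4 kcal/mol and +5.6 kcal/mol; so a step of no known class is estimated by its electronic reaction energy plus 4.5 kcal/mol, with 1.1 kcal/mol as the margin. That margin comes from the classes counted, most of them cycloadditions, and holds less often outside them. For the 76 steps counted in this class alone the correction has a median of +4.0 kcal/mol and spans +3.5 kcal/mol to +5.2 kcal/mol in four cases of five; this step lies inside that range. On a further step of the class the estimate of the reaction energy with zero-point energy is its electronic reaction energy plus 4.0 kcal/mol, give or take 1.2 kcal/mol, that range's farthest reach from its median; the margins told here describe the correction's spread, not the reaction energy's accuracy. Here the rule by the count of molecules yields -40.2 kcal/mol and the calculation -40.0 kcal/mol: a gap of 0.2 kcal/mol, inside that rule's margin of 1.1 kcal/mol. Worked with the class's median, -44.7 kcal/mol plus 4.0 kcal/mol comes to -40.7 kcal/mol, 0.7 kcal/mol from the computed -40.0 kcal/mol, inside the class's margin of 1.2 kcal/mol; on this step the rule by the count of molecules is the closer of the two.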